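What barrier and what reaction energy does each level of theory at hand give for the step below, and how far does the barrier shift from level to level?

In `CC(C)[C:8]([CH:7]=[CH2:2])=[N+:4]=[N-:6]>>CC(C)[C:8]1=[CH:7][CH2:2][N:6]=[N:4]1`, C8 carries an isopropyl group. C8 is also bonded to C7 of the vinyl group, whose end is the methylene carbon C2, and to N4, the inner nitrogen of the diazo group, whose outer nitrogen is N6. As drawn, from left to right, this step is a 1,5-electrocyclisation of a vinyldiazo compound to a 3H-pyrazole. The drawn structures show one new bond: C2-N6 forms and closes a ring. The product is a five-membered ring of C8, C7, C2, N6 and N4. C7-C8 rises to a double bond, while C2-C7 and C8-N4 each drop to a single bond.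

The saddle point of this step and the minima on both sides were optimised at B3LYP-D3(BJ)/def2-SVP in gas phase, and every other level is a single point on those geometries. Two questions are open. How high is the barrier at each level? How far does the number shift when the level changes?

Energies are given in electronic energy at B3LYP-D3(BJ)/def2-SVP in the gas phase, unless something else is named, and a barrier is counted from the reactant at its lowest located minimum. The calculation finds for this step a barrier in electronic energy above the reactant at its lowest located minimum at B3LYP-D3(BJ)/def2-SVP in the gas phase that comes to 25.3 kcal/mol. Between the two sides stands a reaction energy of -8.3 kcal/mol in electronic energy between the separate, relaxed molecules of the two sides at B3LYP-D3(BJ)/def2-SVP in the gas phase.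

The next level is the same one with the dispersion term taken out. This single point has a barrier in electronic energy above the reactant at its lowest located minimum at B3LYP/def2-SVP//B3LYP-D3(BJ)/def2-SVP in the gas phase that comes to 25.2 kcal/mol. For the two sides it delivers a reaction energy of -8.7 kcal/mol in electronic energy between the separate, relaxed molecules of the two sides at B3LYP/def2-SVP//B3LYP-D3(BJ)/def2-SVP in the gas phase. At B3LYP-D3(BJ)/def2-SVP, in electronic energy, the D3(BJ) dispersion term moves the barrier, counted from the reactant at its lowest located minimum, by 0.1 kcal/mol, which counts as about the same.

The remaining level differs in both functional and basis set. Here the step comes out with a barrier in electronic energy above the reactant at its lowest located minimum at ωB97M-V/def2-TZVP//B3LYP-D3(BJ)/def2-SVP in the gas phase that comes to 24.8 kcal/mol. The two sides are separated by a reaction energy of -16.4 kcal/mol in electronic energy between the separate, relaxed molecules of the two sides at ωB97M-V/def2-TZVP//B3LYP-D3(BJ)/def2-SVP in the gas phase. In electronic energy in the gas phase, the change from B3LYP-D3(BJ)/def2-SVP to ωB97M-V/def2-TZVP//B3LYP-D3(BJ)/def2-SVP moves the barrier, counted from the reactant at its lowest located minimum, by 0.5 kcal/mol, which counts as about the same.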